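How far along its path does the saddle point of this step lie, and where does that place it among the steps of its class?

Start at the reactant end of the path, before any bond has started to change. The reaction as drawn is `CC(C)C/[C:5](C)=[S+:3]/[O-:2].FC(F)(F)[C:4]#[CH:6]>>CC(C)C[C@@:5]1(C)[S:3][O:2][CH:6]=[C:4]1C(F)(F)F`. The step drawn here, read from left to right, is a 1,3-dipolar cycloaddition of a sulfine (a thiocarbonyl oxide) to an alkyne.

The sulfine `CC(C)C/[C:5](C)=[S+:3]/[O-:2]` is an open-chain molecule in which C5 is double-bonded to S3, and S3 is single-bonded to O2. S3 carries a formal positive charge and O2 a formal negative charge. C5 bears no hydrogen: its two carbon substituents are a methyl group and an isobutyl group, and the isobutyl group is joined to C5 through its methylene end. S3 and O2 bear no further group. The neighbours of S3 are C5 and O2, and the one neighbour of O2 is S3. The alkyne `FC(F)(F)[C:4]#[CH:6]` has a terminal triple bond between C4 and C6. C6 carries a hydrogen, and C4 carries a trifluoromethyl group.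

Three atoms of the sulfine, C5, S3 and O2, and two atoms of the alkyne, C4 and C6, take part in the change. Two bonds form, and each links the two molecules. C5-C4 forms between the sulfine carbon and the alkyne carbon that bears the trifluoromethyl group. O2-C6 forms between the oxygen and the alkyne carbon that bears the hydrogen. C5-S3 drops to a single bond. C4-C6 drops from a triple to a double bond. S3-O2 is drawn as a single bond on both sides of the reaction. The formal charges on S3 and O2 are absent from the product, and every atom of both molecules stands in it.

The product `CC(C)C[C@@:5]1(C)[S:3][O:2][CH:6]=[C:4]1C(F)(F)F` is a ring that runs from C5 through S3, O2, C6 and C4 back to C5. Within that ring, C6 keeps its hydrogen and C4 keeps its trifluoromethyl group, and the two are joined by a double bond. C5 now has four different neighbours, namely the methyl group, the isobutyl group, S3 and C4, and it is a stereocentre with the configuration as drawn. At the saddle point the reacting atoms form a ring of five atoms.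

How far a bond has come means the share that it has made of its change in Wiberg bond order between the path's two ends; energies are electronic, at B3LYP-D3(BJ)/def2-SVP, in the gas phase, counted from the complex of the two partners. The step has a barrier of 18.1 kcal/mol and a reaction energy of -57.1 kcal/mol. At the saddle point C5-C4 measures 2.40 Å (bond order 0.26) and O2-C6 measures 1.98 Å (bond order 0.38). At the saddle point the two forming bonds have come 30% of their way on the mean; its class, 405 steps computed alike, has a median of 30%, with eight of ten from 28% to 31%: this step lies at that median. Up to a reaction energy of -57.5 kcal/mol, their median, these steps make up the more downhill half, with saddle points at a median of 29%; the other half at 30%: in this class the two halves do not part clearly; this step is of the less downhill half. Beside two other classes computed alike, from the most downhill on, each with its median reaction energy and the median of how far the bonds have come at its saddle points: this step's own class, 405 steps: -57.5 kcal/mol, 30%; 434 steps of the kind a 1,3-dipolar cycloaddition of an azide to an alkene: -21.0 kcal/mol, 35%; 54 steps of the kind an ester pyrolysis (syn elimination of an acid from a carboxylic or carbonic ester): +9.6 kcal/mol, 53%. The def2-SVP basis is too small for the bonds of oxidised sulfur. On the same geometries the more reliable ωB97M-V/def2-TZVP gives this step a barrier of 25.4 kcal/mol and a reaction energy of -47.9 kcal/mol. At ωB97M-V/def2-TZVP the median reaction energy for this step's class would be about -50 kcal/mol in place of -57.5 kcal/mol.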